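Let us put the step on the board: `C[N+:1](C)(C)[N-:4][C:8](=[O:7])[CH2:2]c1cc(F)cc(F)c1>>C[N:1](C)C.Fc1cc(F)cc([CH2:2][N:4]=[C:8]=[O:7])c1`. Two bonds break and one forms: C2-N4 forms, C2-C8 breaks, and N4-N1 breaks. C8-N4 rises to a double bond. Reading the left side, N1 carries three methyl groups and a positive formal charge, and N4 beside it carries the negative one. C8 is the carbonyl carbon, with O7 on it. C2 is a methylene group bonded to C8 and to a ring bearing two fluorine atoms. On the right, N1 is a neutral amine with its three methyl groups, C2 is bonded to N4, and N4, C8 and O7 stand in a row joined by double bonds. So C2 changes its partner from C8 to N4, and N4 lets go of N1.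

The step drawn here, read from left to right, is a Curtius-type rearrangement of an N-acyl aminimide, the carbon group passing from the acyl carbon to nitrogen as the tertiary amine leaves.

Now, what do we want to know? How high is the saddle point of this step? When we quote a barrier, which kind of energy do we mean, counted from where? Does the number stay put when we recompute the same structures another way? What happens to it when a continuum surrounds the molecule? And where does the step end up?

We agree on one convention: unless the sentence names something else, read every energy as electronic energy at ωB97M-V/def2-TZVP on geometries from B3LYP-D3(BJ)/def2-SVP in the gas phase and every barrier as measured from the reactant at its lowest located minimum. The calculation assigns the step a barrier of 38.1 kcal/mol in electronic energy above the reactant at its lowest located minimum at ωB97M-V/def2-TZVP//B3LYP-D3(BJ)/def2-SVP in the gas phase.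

Next we hold the structures fixed and change only the method behind the energy. Keeping the structures of the saddle point and of the minima on both sides as B3LYP-D3(BJ)/def2-SVP gave them, the barrier in electronic energy above the reactant at its lowest located minimum in the gas phase is 32.3 kcal/mol at B3LYP-D3(BJ)/def2-SVP, 31.0 kcal/mol at B3LYP-D3(BJ)/6-31G(d), 38.5 kcal/mol at M06-2X/6-311+G(d,p), 37.7 kcal/mol at PBE0-D3(BJ)/def2-SVP and 38.1 kcal/mol at ωB97M-V/def2-TZVP.

We read the shifts one at a time. Set against B3LYP-D3(BJ)/def2-SVP, B3LYP-D3(BJ)/6-31G(d)//B3LYP-D3(BJ)/def2-SVP lowers the barrier, counted from the reactant at its lowest located minimum, by 1.3 kcal/mol; both barriers are in electronic energy in the gas phase. Next on the board, set against B3LYP-D3(BJ)/def2-SVP, M06-2X/6-311+G(d,p)//B3LYP-D3(BJ)/def2-SVP raises the barrier, counted from the reactant at its lowest located minimum, by 6.2 kcal/mol; both barriers are in electronic energy in the gas phase. For the third comparison, set against B3LYP-D3(BJ)/def2-SVP, PBE0-D3(BJ)/def2-SVP//B3LYP-D3(BJ)/def2-SVP raises the barrier, counted from the reactant at its lowest located minimum, by 5.4 kcal/mol; both barriers are in electronic energy in the gas phase.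

Now the surroundings, with two continuum models for each of two media. The barrier, counted from the reactant at its lowest located minimum, rises by 5.1 kcal/mol on the way from the gas phase into a conductor-like polarizable continuum model of acetonitrile, at B3LYP-D3(BJ)/def2-SVP, in electronic energy. With the second model of that medium, the barrier, counted from the reactant at its lowest located minimum, rises by 4.9 kcal/mol on the way from the gas phase into the SMD (solvation model based on density) continuum model of acetonitrile, at B3LYP-D3(BJ)/def2-SVP, in electronic energy. Turning to the other medium, the barrier, counted from the reactant at its lowest located minimum, rises by 2.8 kcal/mol on the way from the gas phase into a conductor-like polarizable continuum model of toluene, at B3LYP-D3(BJ)/def2-SVP, in electronic energy. With its second model, the barrier, counted from the reactant at its lowest located minimum, rises by 2.2 kcal/mol on the way from the gas phase into the SMD (solvation model based on density) continuum model of toluene, at B3LYP-D3(BJ)/def2-SVP, in electronic energy.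

Where does the step lead? The step has a reaction energy that comes to -20.2 kcal/mol in electronic energy between the minima at the two ends of the path at ωB97M-V/def2-TZVP//B3LYP-D3(BJ)/def2-SVP in the gas phase. The same path has a reaction energy that comes to -25.1 kcal/mol in electronic energy between the minima at the two ends of the path at B3LYP-D3(BJ)/def2-SVP in the gas phase.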